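Here is the step as drawn, and we begin with the groups around the reacting atoms: `c1(cn(C([CH2:8]O)(C)C)c2c1cnc(n2)N)C(=O)c1cncc(NC(=O)Cc2ncc(cc2)Cl)c1.O=C1c2ccccc2C(=O)[N:1]1[O:4]>>O=C(Nc1cncc(C(=O)c2cn(c3c2cnc(N)n3)C(C)([CH:8]O)C)c1)Cc1ncc(Cl)cc1.C1(c2c(C(=O)[N:1]1[OH:4])cccc2)=O`. We see that C8 carries a hydroxyl group and two hydrogens, one of them H8. Its remaining neighbour is a carbon bearing two methyl groups and a ring nitrogen. On the other partner, O4 sits on N1, and N1 lies in the five-membered ring between two carbonyl groups. Between the two sides, C8-H8 breaks and H8-O4 forms.

This is a hydrogen atom transfer to the phthalimide N-oxyl radical.

The forecaster was shown the drawings, the changing bonds, the method and what was asked, but no number. The forecaster reasoned that the lone pair of the hydroxyl oxygen should help by donating into the developing radical center. It expected no such help from the fully substituted neighbour of C8, whose nitrogen should slightly disfavour a polar transition state. The forecaster judged the oxygen-hydrogen bond made here to be weaker than the carbon-hydrogen bond broken, so the step should be uphill. The forecaster expected some binding between the partners to be lost at the saddle point, and that loss would add to the barrier. Because the step should be uphill, the forecaster expected a somewhat late transition state with H8 closer to O4 than to C8.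

Now let us look at the transition state, where the optimised structure has 1.25 Å for H8-O4 and 1.30 Å for C8-H8 at the saddle. On the forming bond, the guess of 1.20 Å for H8-O4 ended up 0.05 Å too short. The guess of 1.32 Å for C8-H8 turned out 0.02 Å too long. Beside these we can write a C8-H8 distance of 1.09 Å in the path's first minimum and an H8-O4 distance of 0.98 Å at the end of the path. We also read N1-O4 in each structure, with N1-O4 of length 1.25 Å at the reactant end of the path, an N1-O4 distance of 1.32 Å in the transition state and an N1-O4 distance of 1.36 Å at the path's end.

How high is the climb? Counting starts at the complex of the two partners, in gas-phase electronic energy. Both energies and geometries were produced by OrbMol v2 (a neural network potential). The potential imitates ωB97M-V with def2-TZVPD. A small network taught on like steps at the potential's target DFT level adjusted the electronic energies and left the geometries unchanged. For this step we arrive at a barrier of 24.3 kcal/mol. The blind guess of 17.0 kcal/mol for the barrier proved 7.3 kcal/mol too low. The start is one located arrangement of the partners, in one conformer, which need not be the lowest.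

Where does the step end? On the board we write a reaction energy that comes to 13.7 kcal/mol between the path's two minima, where the products lie together as one complex. The electronic energies contain no zero-point energy, while a hydrogen moves in this step.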